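In `CCc1ccc[c:8]([O:6]/[C:9](C)=[N:3]/C)c1>>CCc1ccc[c:8]([N:3](C)[C:9](C)=[O:6])c1`, four atoms carry labels: the benzene ring carbon C8, the oxygen O6, the carbon C9 and the nitrogen N3. C8 bears O6 on the left of the arrow and N3 on the right, C9 bears a methyl group on both sides, and N3 bears a methyl group on both sides.

The step drawn here, read from left to right, is a Chapman rearrangement.

What is the starting molecule? It is an aryl imidate: O6 links the ring carbon C8 to C9, and C9 is joined to N3 by a double bond.

What is the product? It is an amide: N3 is bonded to C8 and to C9, and C9 is joined to O6 by a double bond.

Which bonds change? C8-N3 forms and C8-O6 breaks. O6-C9 rises to a double bond, and C9-N3 drops to a single bond.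

What else stands around C8? Both ring positions next to C8 carry hydrogen, and an ethyl group stands meta to C8.

Barriers are heights above the reactant at its lowest located minimum; the geometries are those optimised in the gas phase, and a solvent model enters by single-point energies on them; one level serves throughout, B3LYP-D3(BJ)/def2-SVP, and the energies are electronic.

This step has a barrier of 41.0 kcal/mol in the gas phase and one of 39.8 kcal/mol in a conductor-like polarizable continuum model of toluene; that makes a shift of -1.2 kcal/mol.

In the class as counted, 151 steps, the shifts centre on a median of -1.1 kcal/mol, with eight of ten inside -1.9 kcal/mol to -0.6 kcal/mol; this step, itself counted, lies within that span.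

As for a further step of this class, the estimate of the barrier in the conductor-like model of toluene is the value in the gas phase less 1.1 kcal/mol, plus or minus 0.8 kcal/mol, the farthest that the span runs from its median; such a margin leaves the continuum model's own error aside; with 0.8 kcal/mol of margin on 1.1 kcal/mol, eight cases of ten share the sign of the shift, while its size runs from -1.9 kcal/mol to -0.6 kcal/mol.

Carried out on this step, the rule gives 41.0 kcal/mol less 1.1 kcal/mol, that is 39.9 kcal/mol; the calculation in the conductor-like model of toluene gives 39.8 kcal/mol, so that 0.1 kcal/mol lies between the two, inside the margin; with nothing taken off the gap would be 1.2 kcal/mol.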